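The forecaster had the drawn structures, the list of bonds that change, and the level and medium of the calculation to come; it had no energy, no length and no bond order. The reactant is `C[C:9](C)([NH2:7])[C:6](C)([NH2:4])O`, a small diamine alcohol with two neighbouring substituted carbons. C6 bears a methyl group, a hydroxyl group and the amino nitrogen N4. C9 bears two methyl groups and the amino nitrogen N7. The products are `[H]/[N:4]=[C:6](\C)O`, `C[C:9](C)=[NH:7]` and `[H][H]`. Between these pictures C6-C9 breaks, N4-H4 breaks, N7-H7 breaks, and H4-H7 forms. The six reacting atoms H4, N4, C6, C9, N7 and H7 form a ring at the saddle point.

The forecaster reasoned that a neutral, closed-shell reactant should give a closed ring of six partial bonds. It pictured both hydrogens roughly between their nitrogens and each other. The forecaster argued that the hydroxyl oxygen would help the carbon that becomes an imine carbon, and that the nitrogen lone pairs would assist the carbon-carbon cleavage. Even so, the forecaster thought that the cost would come mainly from forcing two hydrogens against each other in a flat six-centre arrangement, and it expected a high barrier. The carbon-carbon bond should be stretched beyond its normal length without being severed, in the forecaster's view. The bonds from nitrogen to hydrogen were expected to be elongated as the two hydrogens meet. The forecaster judged bond breaking and bond making to be roughly balanced, so it expected a central transition state.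

Now the geometry of the saddle point, bond by bond around the ring. The calculation gives H4-H7 at 1.01 Å and N4-H4 at 1.40 Å and C6-C9 at 2.57 Å and N7-H7 at 1.29 Å at the transition state. For what comes next, charges are IAO charges and bond orders are Wiberg bond orders in the IAO basis, at B3LYP-D3(BJ)/def2-SVP on the data set's geometries. On the carbon-carbon bond and the new bond between the hydrogens: C6-C9 has made 75% of its change in bond order at the transition state, and H4-H7 has made 36% of its change in bond order. On the two bonds from nitrogen to hydrogen: N4-H4 has made 56% of its change in bond order, and N7-H7 has made 48% of its change in bond order. The two carbon-nitrogen bonds show a C6-N4 bond order of 1.50 and a C9-N7 bond order of 1.48. Over the whole ring, on average the four forming and breaking bonds stand at 54% of their change in bond order, and the calculation gives a synchronicity of 0.86 at the transition state.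

The next question is what this costs. A word on conventions: unless something else is named, an energy here is an electronic energy at B3LYP-D3/TZVP in the gas phase, and a barrier is counted from the reactant as the data set optimised it on its own. The energies are the RGD1 data set's own, at B3LYP-D3/TZVP; the set assigned the saddle point to this reaction with a trained classifier and reports no path followed from it at a DFT level; bond orders and charges are ours, at B3LYP-D3(BJ)/def2-SVP on the data set's geometries. For the fragmentation the calculation gives an 80.6 kcal/mol barrier in electronic energy at B3LYP-D3/TZVP in the gas phase (above the reactant as the data set optimised it on its own). Across the step it gives a 31.2 kcal/mol reaction energy in electronic energy at B3LYP-D3/TZVP in the gas phase (between the molecules of the two sides, each as the data set optimised it on its own). For the way back, from the three fragments, it gives a reverse barrier of 49.5 kcal/mol in electronic energy at B3LYP-D3/TZVP in the gas phase (above the separate products, each as the data set optimised it on its own).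

That leaves the verdicts, item by item. On the barrier: the blind forecast of 68.0 kcal/mol for the barrier in electronic energy at B3LYP-D3/TZVP in the gas phase (above the reactant as the data set optimised it on its own) came out 12.6 kcal/mol too low. On the carbon-carbon distance: the blind forecast of 2.10 Å for C6-C9 at the transition state came out 0.47 Å too short. On the bond from N7 to its hydrogen: the forecast of 1.35 Å for N7-H7 came out 0.06 Å too long, which counts as a hit. On the position of the saddle point: the blind forecast that the transition state would be central holds: the transition state is central.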